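`C[CH:4]=[N+:7]=[N-:1].COC(=O)C[C:5]#[CH:8]`

What happens to the barrier and the transition state of a diazo cycloaddition to an alkyne when the methyl group on C4 of the diazo compound is replaced by a methoxycarbonyl group?

The methyl member is drawn as `C[CH:4]=[N+:7]=[N-:1].COC(=O)C[C:5]#[CH:8]>>COC(=O)C[C:5]1=[CH:8][N:1]=[N:7][C@@H:4]1C`. The methoxycarbonyl member starts from `COC(=O)[CH:4]=[N+:7]=[N-:1]` and the same alkyne, `[CH:8]#[C:5]CC(=O)OC`. In both diazo compounds C4 carries one hydrogen and the varied group, and it is bonded to N7, which is bonded to the terminal N1. On the alkyne, C5 carries the methylene ester chain and C8 carries a hydrogen. The varied group therefore sits directly on an atom that gains a bond. C4-C5 forms and N1-C8 forms in the same step, and a ring of five atoms closes. C5-C8 drops to a double bond, C4-N7 drops to a single bond, and C4 ends as a ring carbon that keeps its hydrogen and its group. Nothing else differs between the two reactions as drawn.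

The forecaster reasoned that the alkyne would be only mildly electron-poor, with its ester held off the triple bond by a methylene. It reasoned that the diazo compound would then act as the nucleophile. The forecaster expected a methyl group on C4 to make the dipole more reactive. It expected an ester group on C4 to pull electron density out of the diazo carbon and to stabilise the diazo compound before reaction. The forecaster judged that bending that dipole into the reacting geometry would demand more distortion energy. The forecaster concluded that the methyl member should have the clearly lower barrier.

Energies first: the level is ωB97M-V/def2-TZVP//B3LYP-D3(BJ)/def2-SVP in the gas phase, the energies are given in electronic energy and a barrier is counted from the separated molecules, unless something else is named. The blind forecast that the methyl member would have the lower barrier holds: the barrier in electronic energy above the separated molecules at ωB97M-V/def2-TZVP//B3LYP-D3(BJ)/def2-SVP in the gas phase for the methyl member, 13.1 kcal/mol, is lower than that for the methoxycarbonyl member, 16.8 kcal/mol. On the size of the gap, the blind forecast of 4.0 kcal/mol for the gap by which the methyl member would lie below the other, both barriers taken in electronic energy above the separated molecules at ωB97M-V/def2-TZVP//B3LYP-D3(BJ)/def2-SVP in the gas phase, came out 0.3 kcal/mol too large, which counts as a hit. With the methoxycarbonyl group on C4 in place of the methyl group, the barrier in electronic energy above the separated molecules at ωB97M-V/def2-TZVP//B3LYP-D3(BJ)/def2-SVP in the gas phase of the methoxycarbonyl member lies 3.7 kcal/mol above that of the methyl member.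

Now the transition states. In both members the reacting atoms form a ring of five atoms, and in the methoxycarbonyl member the carbonyl of the ester on C4 is turned s-trans to the reacting C4-N7 double bond. The bond orders are of Wiberg's kind, in the IAO basis, at B3LYP-D3(BJ)/def2-SVP. The transition state is early in both members. The varied group stands on C4, and the bond to ask about is C4-C5, the one that C4 gains. The two members are about the same in the mean share of their change in bond order that the two forming bonds have made and the share of its change in bond order that C4-C5 has made, all at the transition state. The other forming bond, N1-C8, lies at the opposite end of the chain C4, N7, N1. N1-C8 has covered 23% of the way to its product bond order at the transition state of the methyl member, and N1-C8 has covered 28% of the way to its product bond order at the transition state of the methoxycarbonyl member. On how evenly the two bonds change, the synchronicity at the transition state of the methyl member, 0.89, is smaller than that at the transition state of the methoxycarbonyl member, 0.96.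

The step ends in the ring products, `COC(=O)CC1=CN=N[C@@H]1C` for the methyl member and `COC(=O)CC1=CN=N[C@@H]1C(=O)OC` for the methoxycarbonyl member. For these two, the reaction energy in electronic energy between the separate, relaxed molecules of the two sides at ωB97M-V/def2-TZVP//B3LYP-D3(BJ)/def2-SVP in the gas phase for the methoxycarbonyl member, -51.8 kcal/mol, is higher than that for the methyl member, -60.9 kcal/mol. Finally, the barrier in electronic energy above the separated molecules at B3LYP-D3(BJ)/def2-SVP in the gas phase for the methoxycarbonyl member, 11.6 kcal/mol, is higher than that for the methyl member, 9.4 kcal/mol.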